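In `C[C:2](=[CH2:6])[C:4](C)=[O:7].C1C[CH:3]=[CH:9]1>>C[C:2]1=[C:4](C)[O:7][C@@H:3]2CC[C@@H:9]2[CH2:6]1`, methyl groups sit on C2 and C4 of the left-hand molecule, and the two ring methylene groups of the right-hand molecule stand next to C3 and C9. The step drawn here, read from left to right, is a hetero-Diels-Alder reaction of a heterodiene with an alkene. The heterodiene is `[CH2:6]=[C:2](C)[C:4](C)=[O:7]`, an open-chain methyl ketone whose four reacting atoms run C6, C2, C4, O7: C6 is a methylene end joined to C2 by a double bond, O7 is the carbonyl oxygen on C4, and a single bond links C2 to C4. The alkene is `[CH:3]1=[CH:9]CC1`, cyclobutene, with its double bond C9-C3 inside a four-membered ring and one hydrogen on each of C3 and C9. The product `C[C:2]1=[C:4](C)[O:7][C@@H:3]2CC[C@@H:9]2[CH2:6]1` is a bicycle in which a six-membered ring containing O7 shares the edge C3-C9 with the four-membered ring. Two new bonds appear on the product side: C6-C9 forms between the methylene end and one alkene carbon, and O7-C3 forms between the oxygen and the other. C2-C4 rises to a double bond, whereas C6-C2, C4-O7 and C9-C3 each drops to a single bond. O7 is now an enol ether oxygen, and C3 and C9 are drawn as stereocentres. The comparison is of electronic energies in the gas phase; a reaction energy is the difference between the separate, relaxed molecules of the two sides; the geometries come from B3LYP-D3(BJ)/def2-SVP and stay the same at both levels. The reaction energy of this step is -33.1 kcal/mol at B3LYP-D3(BJ)/def2-SVP, -25.9 kcal/mol at B3LYP-D3(BJ)/def2-TZVP, a shift of +7.2 kcal/mol. In this class, with 174 steps counted, the shift has a median of +7.1 kcal/mol, eight of ten from +6.6 kcal/mol to +7.9 kcal/mol; this step, one of those counted, lies inside that span. For a further step in this class, the reaction energy at B3LYP-D3(BJ)/def2-TZVP is estimated as the one at B3LYP-D3(BJ)/def2-SVP plus 7.1 kcal/mol, with a margin of 0.8 kcal/mol (how far the span above reaches from its median); it is the shift's spread that the margin measures: how near either level comes to the true value is another matter. On this step: -33.1 kcal/mol plus 7.1 kcal/mol gives -26.0 kcal/mol, where B3LYP-D3(BJ)/def2-TZVP gives -25.9 kcal/mol, 0.1 kcal/mol away, inside the margin.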